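Here is the trifluoromethyl member as drawn, `CS[C:2](=[S:1])[O:9][C@@H:6](C(F)(F)F)[CH3:4]>>CS[C:2]([SH:1])=[O:9].FC(F)(F)[CH:6]=[CH2:4]`, and here the tert-butyl member, `CS[C:2](=[S:1])[O:9][C@@H:6](C(C)(C)C)[CH3:4]>>CS[C:2]([SH:1])=[O:9].CC(C)(C)[CH:6]=[CH2:4]`. Reading along the chain, S1 is double-bonded to C2, C2 carries O9, O9 sits on C6, and C6 carries C4, a methyl carbon with H4 on it. The two drawings differ at one spot: the group on C6 is trifluoromethyl in one and tert-butyl in the other. That group sits directly on a reacting atom. C6-O9 breaks in this step, H4-C4 breaks, and the new H4-S1 bond forms. C4-C6 rises to a double bond, O9-C2 rises to a double bond, and C2-S1 drops to a single bond. The reacting atoms S1, C2, O9, C6, C4 and H4 form a ring of six atoms at the transition state.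

What does the change of group on C6 do to the barrier? What does it do to each of these bonds? Energies enter here, and barriers are counted from the reactant at its lowest located minimum; unless something else is named they are given in electronic energy, in the gas phase, at ωB97M-V/def2-TZVP//B3LYP-D3(BJ)/def2-SVP. The calculation finds that going from the tert-butyl member to the trifluoromethyl member raises the barrier in electronic energy above the reactant at its lowest located minimum at ωB97M-V/def2-TZVP//B3LYP-D3(BJ)/def2-SVP in the gas phase by 11.2 kcal/mol, from 37.5 kcal/mol to 48.7 kcal/mol.

We now set the two transition states side by side; charges are IAO charges and bond orders are Wiberg bond orders in the IAO basis, at B3LYP-D3(BJ)/def2-SVP. The group stands on C6. The bond to take up now is C6-O9. How far has it come in each member? In the optimised structures, the share of its change in bond order that C6-O9 has made at the transition state of the tert-butyl member, 73%, is larger than that at the transition state of the trifluoromethyl member, 64%. Now each member on its own. At the transition state of the tert-butyl member, C6-O9 is further along than H4-S1, and at the transition state of the tert-butyl member, C6-O9 is further along than H4-C4. At the transition state of the trifluoromethyl member, C6-O9 is further along than H4-S1, and C6-O9 is further along than H4-C4 at the transition state of the trifluoromethyl member. At the transition state of the trifluoromethyl member, H4-C4 and H4-S1 are about equally far along.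

Then the transfer of H4 between C4 and S1: how far has each of those bonds come? The two members are about the same in the share of its change in bond order that H4-S1 has made, the share of its change in bond order that H4-C4 has made, the charge on H4 and the charge on C4, all at the transition state. And where along the path do the two saddle points sit? The transition state is central in both members.

Where does the step end? Both members give `CSC(=O)S`, and each gives its own alkene, `C=CC(F)(F)F` and `C=CC(C)(C)C`. In the calculation, the reaction energy in electronic energy between the separate, relaxed molecules of the two sides at ωB97M-V/def2-TZVP//B3LYP-D3(BJ)/def2-SVP in the gas phase for the trifluoromethyl member, 14.3 kcal/mol, is higher than that for the tert-butyl member, 12.0 kcal/mol.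

Now the two ends of the breaking bond, C6 and O9. The charge on C6 at the transition state of the trifluoromethyl member, 0.02 e, is more negative than that at the transition state of the tert-butyl member, 0.10 e, and the charge on O9 at the transition state of the trifluoromethyl member, -0.41 e, is more positive than that at the transition state of the tert-butyl member, -0.45 e. The atom that takes up H4 is S1. The charge on S1 at the transition state of the tert-butyl member, -0.21 e, is more negative than that at the transition state of the trifluoromethyl member, -0.14 e. Does the charge on S1 at the transition state go along with the barrier here? In this pair the lower barrier in electronic energy above the reactant at its lowest located minimum at ωB97M-V/def2-TZVP//B3LYP-D3(BJ)/def2-SVP in the gas phase goes with the more negative charge on S1 at the transition state.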